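`[OH:5][CH:10]([NH2:8])[CH3:6].N[C:4](=[O:3])[CH3:9]`

Two bonds have to be made in this step, H9-C6 and H5-O3, and three have to be given up: C9-H9, O5-H5 and C10-C6. The whole event is `[OH:5][CH:10]([NH2:8])[CH3:6].N[C:4](=[O:3])[CH3:9]>>[O:5]=[CH:10][NH2:8].N[C:4]([OH:3])=[CH2:9].[CH4:6]`. The amino alcohol `[OH:5][CH:10]([NH2:8])[CH3:6]` meets the amide `N[C:4](=[O:3])[CH3:9]`. The methyl carbon C6 leaves C10 and takes H9 from the methyl group of the amide, which gives methane, `[CH4:6]`. The hydroxyl hydrogen H5 passes from O5 to the carbonyl oxygen O3. In the drawn structures C10-O5 rises to a double bond, so that `[O:5]=[CH:10][NH2:8]` remains of the amino alcohol. On the amide side C4-O3 drops to a single bond and C9-C4 rises to a double bond, which leaves the enol form `N[C:4]([OH:3])=[CH2:9]`. At the saddle point eight of the nine named atoms form a ring; the C10-N8 bond, which is drawn single on both sides and changes only in its computed order, lies outside it.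

The saddle point and the minima on both sides were optimised at B3LYP-D3(BJ)/def2-SVP, and every other level treated below is a single point on those structures. Two questions are open. How high is the barrier for a step that exchanges so many bonds between two closed-shell molecules? And how does that number differ among the levels applied to this one saddle point?

A convention is needed for the energies: what follows is electronic energy at B3LYP-D3(BJ)/def2-SVP in the gas phase wherever nothing else is named, with each barrier counted from the separated molecules. For the geometry's own level the calculation gives a 55.0 kcal/mol barrier in electronic energy above the separated molecules at B3LYP-D3(BJ)/def2-SVP in the gas phase. The energy balance of the step is a reaction energy of 19.4 kcal/mol in electronic energy between the separate, relaxed molecules of the two sides at B3LYP-D3(BJ)/def2-SVP in the gas phase.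

The levels are taken in the order of their names, beginning with the one that keeps the basis set. There the result is a 61.1 kcal/mol barrier in electronic energy above the separated molecules at B3LYP/def2-SVP//B3LYP-D3(BJ)/def2-SVP in the gas phase, and going from B3LYP-D3(BJ)/def2-SVP to B3LYP/def2-SVP//B3LYP-D3(BJ)/def2-SVP, in electronic energy in the gas phase, raises the barrier, counted from the separated molecules, by 6.1 kcal/mol. The corresponding balance is a reaction energy of 16.6 kcal/mol in electronic energy between the separate, relaxed molecules of the two sides at B3LYP/def2-SVP//B3LYP-D3(BJ)/def2-SVP in the gas phase.

Two levels with the other basis set remain. One of them yields a 67.4 kcal/mol barrier in electronic energy above the separated molecules at M06-2X/def2-TZVP//B3LYP-D3(BJ)/def2-SVP in the gas phase; going from B3LYP-D3(BJ)/def2-SVP to M06-2X/def2-TZVP//B3LYP-D3(BJ)/def2-SVP, in electronic energy in the gas phase, raises the barrier, counted from the separated molecules, by 12.4 kcal/mol. Its balance between the two sides is a reaction energy of 20.9 kcal/mol in electronic energy between the separate, relaxed molecules of the two sides at M06-2X/def2-TZVP//B3LYP-D3(BJ)/def2-SVP in the gas phase. The other has a 68.7 kcal/mol barrier in electronic energy above the separated molecules at ωB97M-V/def2-TZVP//B3LYP-D3(BJ)/def2-SVP in the gas phase, beside a reaction energy of 20.9 kcal/mol in electronic energy between the separate, relaxed molecules of the two sides at ωB97M-V/def2-TZVP//B3LYP-D3(BJ)/def2-SVP in the gas phase. As for the difference, going from B3LYP-D3(BJ)/def2-SVP to ωB97M-V/def2-TZVP//B3LYP-D3(BJ)/def2-SVP, in electronic energy in the gas phase, raises the barrier, counted from the separated molecules, by 13.8 kcal/mol.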